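I start with the drawing: `C[N:8]([SiH3:9])[C:1](C1OCCO1)=[O:3]>>C/[N:8]=[C:1](\C1OCCO1)[O:3][SiH3:9]`. N8 carries three groups: a methyl group, the silyl group Si9 and C1. Si9 bears three hydrogens. C1 holds O3 by a double bond, and its third neighbour is the ring carbon of a dioxolane. That dioxolane ring has five atoms, two of them oxygens. O3 has C1 as its one neighbour on the left side.

Now the right side. Si9 sits on O3, and N8 is joined to C1 by a double bond. So four bonds change. Si9-N8 breaks and Si9-O3 forms. N8-C1 rises to a double bond, and C1-O3 drops to a single bond. The methyl group and the dioxolane ring stay as they are.

As drawn, from left to right, this step is a 1,3-shift of a silyl group from nitrogen to oxygen.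

What would a forecast from the structures alone say? The forecaster pictured silicon bridging nitrogen and oxygen at the saddle point. It reasoned that silicon would tolerate such a bridge. The forecaster argued that the oxygen would carry enough negative charge to attack silicon. It expected the reorganising bond orders to keep a barrier in place.

The forecaster also reasoned that silicon would bind oxygen more strongly than nitrogen. It thought the new carbon-nitrogen double bond would stand in for the carbon-oxygen double bond. The forecaster judged that the dioxolane ring would withdraw electrons and slightly favour the product. It concluded that the product would lie below the reactant.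

How high does the step stand? I fix my yardstick here: the level is ωB97M-V/def2-TZVP//B3LYP-D3(BJ)/def2-SVP in the gas phase and the energies are given in electronic energy, unless something else is named; a barrier is counted from the reactant at its lowest located minimum.

I begin with the bare electronic energy, where the calculation finds a 13.2 kcal/mol barrier in electronic energy above the reactant at its lowest located minimum at ωB97M-V/def2-TZVP//B3LYP-D3(BJ)/def2-SVP in the gas phase. On the height of the saddle point, the blind forecast of 28.0 kcal/mol for the barrier in electronic energy above the reactant at its lowest located minimum at ωB97M-V/def2-TZVP//B3LYP-D3(BJ)/def2-SVP in the gas phase came out 14.8 kcal/mol too high.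

I go on to zero-point energy, and I get a 12.5 kcal/mol barrier in electronic energy with zero-point energy above the reactant at its lowest located minimum at ωB97M-V/def2-TZVP//B3LYP-D3(BJ)/def2-SVP in the gas phase. For the enthalpy I take a 12.3 kcal/mol barrier in enthalpy above the reactant at its lowest located minimum at ωB97M-V/def2-TZVP//B3LYP-D3(BJ)/def2-SVP in the gas phase.

The next quantity is the one that enters a rate constant: the thermal cost of reaching the saddle point from the reactant at a given temperature and standard state.

The harmonic treatment gives a 12.0 kcal/mol barrier in free energy (harmonic, 1 atm) above the reactant at its lowest located minimum at ωB97M-V/def2-TZVP//B3LYP-D3(BJ)/def2-SVP in the gas phase. With the other standard state I write down a 12.0 kcal/mol barrier in free energy (harmonic, 1 M) above the reactant at its lowest located minimum at ωB97M-V/def2-TZVP//B3LYP-D3(BJ)/def2-SVP in the gas phase. The low modes after Grimme bring a 12.3 kcal/mol barrier in free energy (low modes after Grimme, 1 atm) above the reactant at its lowest located minimum at ωB97M-V/def2-TZVP//B3LYP-D3(BJ)/def2-SVP in the gas phase. Their standard-state partner is a 12.3 kcal/mol barrier in free energy (low modes after Grimme, 1 M) above the reactant at its lowest located minimum at ωB97M-V/def2-TZVP//B3LYP-D3(BJ)/def2-SVP in the gas phase.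

Where does the step lead? The two ends of the path show a 4.3 kcal/mol reaction energy in electronic energy between the minima at the two ends of the path at ωB97M-V/def2-TZVP//B3LYP-D3(BJ)/def2-SVP in the gas phase. The geometry level has a 6.1 kcal/mol reaction energy in electronic energy between the minima at the two ends of the path at B3LYP-D3(BJ)/def2-SVP in the gas phase. The separate molecules show a 4.9 kcal/mol reaction energy in electronic energy between the separate, relaxed molecules of the two sides at ωB97M-V/def2-TZVP//B3LYP-D3(BJ)/def2-SVP in the gas phase. The blind forecast of -4.0 kcal/mol for the reaction energy in electronic energy between the separate, relaxed molecules of the two sides at ωB97M-V/def2-TZVP//B3LYP-D3(BJ)/def2-SVP in the gas phase came out 8.9 kcal/mol too low.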